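`O=[C:6]1[C@@H:4]2C[C@@H](Oc3ccccc3)[C@@H:5]([CH:7]=[CH:1]2)[O:9]1>>O=[C:6]=[O:9].c1ccc(O[C@@H]2C[CH:4]=[CH:1][CH:7]=[CH:5]2)cc1`

`O=[C:6]1[C@@H:4]2C[C@@H](c3ccncc3)[C@@H:5]([CH:7]=[CH:1]2)[O:9]1>>O=[C:6]=[O:9].c1cc([C@@H]2C[CH:4]=[CH:1][CH:7]=[CH:5]2)ccn1`

Each of the two reactions drawn here, read from left to right, is a retro-Diels-Alder loss of carbon dioxide from the bicyclic adduct of a 2-pyrone and an alkene.

What stays the same in the phenoxy member and the 4-pyridyl member is the cage. Two bridgehead carbons, C4 and C5, are joined by three bridges of two atoms each. One bridge is the cyclic ester: C4 carries the carbonyl carbon C6, C5 carries the ring oxygen O9, and O9 is bonded to C6. The second bridge is the alkene, with C1 on C4 and C7 on C5. The third is a saturated pair of carbons: a methylene on C4, and on C5 a ring carbon that carries the group.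

In both reactions two bonds break, C4-C6 and C5-O9, and no two atoms become newly joined. C6 and O9 leave with the carbonyl oxygen as carbon dioxide, and O9-C6 rises to a double bond. In the remaining ring, C4-C1 rises to a double bond, C7-C5 rises to a double bond, and C1-C7 drops to a single bond.

The one change is the group on the saturated ring carbon. In the phenoxy member it is a phenyl ring tied on through an oxygen atom. In the 4-pyridyl member it is a pyridine ring tied on directly, through the carbon across the ring from nitrogen. Either way the group stands next to C5, an atom with a breaking bond, and the methylene lies between its carbon and C4. No bond inside the group changes.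

The products are carbon dioxide and a six-membered carbon ring with two double bonds in a row, still carrying the group.

Gaps of 1.0 kcal/mol or less are left uncalled; for either member a barrier is the height above the reactant at its lowest located minimum; the geometries come from the gas phase for both media; the kind of energy and the level stay the same throughout: electronic energy, at B3LYP-D3(BJ)/def2-SVP.

In the gas phase the barrier is 32.5 kcal/mol for the phenoxy member and 31.9 kcal/mol for the 4-pyridyl member; the gap, 0.6 kcal/mol, is too close to call.

The phenoxy member's barrier stands at 30.9 kcal/mol and the 4-pyridyl member's at 29.8 kcal/mol in a conductor-like polarizable continuum model of acetonitrile: the two lie 1.1 kcal/mol apart, and the 4-pyridyl member has the lower barrier.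

The change from the gas phase to the conductor-like model of acetonitrile moves the phenoxy member's barrier by -1.6 kcal/mol and the 4-pyridyl member's by -2.1 kcal/mol; taken as the 4-pyridyl member's barrier less the phenoxy member's, the gap is -0.6 kcal/mol in the gas phase and -1.1 kcal/mol in the conductor-like model of acetonitrile, a move of 0.5 kcal/mol.

Over 115 counted pairs, made of 117 reactions of this class, a barrier's move has a median size of 2.1 kcal/mol, a gap's move one of 0.3 kcal/mol, and eight of ten gaps move by no more than 0.5 kcal/mol; the order that is called in the gas phase, in 26 pairs, stands in the conductor-like model of acetonitrile in 23, is turned round in none and is too close to call in 3; this pair is one of those counted.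

Should a further pair of this class come up, the gap in the conductor-like model of acetonitrile is usually found within 0.5 kcal/mol of the gap in the gas phase; the barriers themselves move at least twice as far: 2.1 kcal/mol in the median against 0.3 kcal/mol; what is counted is what the change of medium does to a pair's gap, not the error of the continuum model.

This pair's own move of the gap, 0.5 kcal/mol, lies within the 0.5 kcal/mol that covers eight cases of ten; the order of the two is too close to call in the gas phase and called in the conductor-like model of acetonitrile, with the 4-pyridyl member the lower.

How often such an estimate holds was counted on some computed cases of the class; for further cases it may hold less often.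

Outside that comparison, on the same geometries, the more reliable ωB97M-V/def2-TZVP gives gas-phase barriers of 39.8 kcal/mol for the phenoxy member and 38.8 kcal/mol for the 4-pyridyl member.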